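The forecaster could see the structures, the bonds that change, the level of calculation and the medium; it could see no number from the calculation.

The step as drawn is `c1(CNc2c(cccc2)F)oc(cc1)CN[c:3]1c(F)cc[cH:7][cH:4]1.[C:2](F)(F)F>>[CH:7]1[C@H:4]([C:2](F)(F)F)[C:3](NCc2oc(CNc3ccccc3F)cc2)=C(F)C=C1`.

The change drawn is an addition of a small carbon radical to a carbon of a six-membered aromatic ring.

Which atoms are involved? The substrate carries two fluorinated benzene rings. Each is joined through a nitrogen and a methylene group to a central five-membered ring with one oxygen. In the labelled ring, C3 carries the nitrogen and is bonded to C4. C4 carries a hydrogen and is bonded to C7 as well. C2 is the carbon of the trifluoromethyl radical. One bond forms, C4-C2. In the product as drawn, C7-C4 and C4-C3 each drop to a single bond, and C4 carries both the hydrogen and the trifluoromethyl group.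

How high should the barrier be? The forecaster reasoned that the radical was electron-poor and highly reactive. It expected the amino nitrogen to raise the electron density at the ortho carbon C4. It reasoned that this would favour charge transfer from ring to radical at the saddle point. It thought that plain benzene would offer this radical only a slight barrier and that an aniline-type ring should lower it further. The forecaster expected dispersion and polar attraction to pull the saddle point down as well. It concluded that the electronic barrier should be very small but positive.

How long should the forming bond be at the saddle point? The forecaster expected the new carbon-carbon bond to repay the loss of the aromatic ring, so the step should be clearly exothermic. It reasoned that a low barrier and strong exothermicity would imply an early transition state. It expected the forming bond to remain long, well beyond a normal single bond.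

Now the energies. From here on, numbers mean gas-phase electronic energy, measured from the isolated molecules. Both geometries and energies come from a neural network potential, OrbMol v2.

The two sides of the step differ by a -20.9 kcal/mol reaction energy between the separated, relaxed molecules of the two sides.

For the addition of the radical at C4, the computation gives a barrier that comes to 4.2 kcal/mol. The blind guess of 1.0 kcal/mol for the barrier lay 3.2 kcal/mol too low. One starting conformer underlies the barrier.

What happens in the ring? One ring bond at the attacked carbon shows C7-C4 measuring 1.39 Å at the reactant end, a C7-C4 distance of 1.41 Å at the transition state and a C7-C4 distance of 1.50 Å at the end of the path.

Its neighbour on the nitrogen-bearing side shows C4-C3 measuring 1.39 Å at the reactant end of the path, a C4-C3 distance of 1.42 Å in the transition structure and a C4-C3 distance of 1.50 Å at the end of the path.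

And the forming bond? Computed for it are a C4-C2 distance of 1.54 Å at the path's product end and a C4-C2 distance of 2.22 Å in the transition structure. The guess of 2.35 Å for C4-C2 proved 0.13 Å too long. The potential approximates ωB97M-V/def2-TZVPD. The energy of the separated reactants was raised by four tenths of a kcal/mol, to match DFT on similar steps.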